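On seeing the structures, the forecaster thought of a cycloaddition in which the five-membered ring would lend four carbons and the nitrogen-oxygen double bond would supply the other two atoms. The starting materials are `COC(=O)[c:5]1[cH:3][cH:9][cH:4]o1` and `C[N:8]=[O:1]`, and the bicyclic product is `COC(=O)[C@@:5]12[CH:3]=[CH:9][C@@H:4]([O:1][N:8]1C)O2`. In the drawn structures C5-N8 forms and C4-O1 forms, while the ring oxygen ends up as a bridge between C5 and C4. The ester group stands on C5, and C4 bears only a hydrogen.

How high would the barrier be? The forecaster reasoned that the ring would give up some stabilization of its own on reacting, and it reasoned that this should make the climb harder than for an open diene. It thought the nitroso group would be a small and strongly electrophilic partner, which should ease the climb. The forecaster argued that the ester group would draw electron density out of the ring, so that the ring should be a poorer donor. Weighing these effects, the forecaster expected a barrier of middling height.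

How long would the two new bonds be at the saddle point? The forecaster assumed that the ester group would hamper the approach to C5 and could spread developing charge into the carbonyl group, so that bonding there should trail. It reasoned that the oxygen end of the nitroso group would be drawn to the unsubstituted carbon. The forecaster therefore expected the contact at C4 to be the tighter of the two and the contact at C5 to be the more stretched.

What would the transition state look like as a whole? The forecaster judged that both contacts should stand between free approach and finished bonds, and it concluded that the transition state would be central.

Now the calculation, and the names come before anything else: partner A is `COC(=O)[c:5]1[cH:3][cH:9][cH:4]o1`, which bears C3, C4, C5 and C9, and partner B is `C[N:8]=[O:1]`, which bears O1 and N8. The reacting atoms form a ring of six atoms at the saddle point, in the endo arrangement, and the vibrational analysis yields a single imaginary frequency of 473i cm-1.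

What is the distance at the carbon that carries the ester group? The optimised structure has a C5-N8 distance of 1.76 Å at the transition state, against a C5-N8 distance of 1.52 Å at the product end of the path. The blind forecast of 2.25 Å for C5-N8 at the transition state came out 0.49 Å too long.

What is the distance at the other end of the diene? There the saddle point shows a C4-O1 distance of 1.93 Å, and the same contact ends as a C4-O1 distance of 1.45 Å at the product end of the path. For this contact, the blind forecast of 2.10 Å for C4-O1 at the transition state came out 0.17 Å too long. The guess that bonding at C5 would trail, with the tighter contact at C4, did not hold: C5-N8 is the shorter of the two at the saddle point.

What does it cost to get there? A word on conventions: energies are given in electronic energy at B3LYP-D3(BJ)/def2-TZVP//B3LYP-D3(BJ)/def2-SVP in the gas phase, unless something else is named, and a barrier is counted from the separated molecules. At the level of the geometry itself the calculation finds a barrier in electronic energy above the separated molecules at B3LYP-D3(BJ)/def2-SVP in the gas phase that comes to 16.8 kcal/mol. That figure can be taken apart, for the 31.8 kcal/mol of electronic energy to distort partner A, the 9.4 kcal/mol of electronic energy to distort partner B and the electronic interaction energy of -24.4 kcal/mol between them add up to the barrier of 16.8 kcal/mol in electronic energy above the separated molecules at B3LYP-D3(BJ)/def2-SVP in the gas phase. With the bigger basis set on the same geometry the computed result is a barrier in electronic energy above the separated molecules at B3LYP-D3(BJ)/def2-TZVP//B3LYP-D3(BJ)/def2-SVP in the gas phase that comes to 20.9 kcal/mol. On the height of the climb, the blind forecast of 17.0 kcal/mol for the barrier in electronic energy above the separated molecules at B3LYP-D3(BJ)/def2-TZVP//B3LYP-D3(BJ)/def2-SVP in the gas phase came out 3.9 kcal/mol too low. The product side lies at a reaction energy of 7.6 kcal/mol in electronic energy between the separate, relaxed molecules of the two sides at B3LYP-D3(BJ)/def2-TZVP//B3LYP-D3(BJ)/def2-SVP in the gas phase.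

How far have the bonds come at the saddle point? Here the bond orders are of Wiberg's kind, in the IAO basis, at B3LYP-D3(BJ)/def2-SVP. By this count C5-N8 stands at 68% of its change in bond order at the transition state, and C4-O1 stands at 47% of its change in bond order. On average the two forming bonds stand at 57% of their change in bond order. Where the saddle point stands on the way from the reactants to the product: the blind forecast that the transition state would be central holds: the transition state is central. This step's reaction energy is better taken from ωB97M-V/def2-TZVP, which on the same geometries gives -1.0 kcal/mol.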